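`[CH:7]#[CH:8].c1ccc2c(c1)O[B:3]([Br:1])O2`

Two bonds have to form, C7-B3 and C8-Br1, and one has to break, B3-Br1, in the reaction `[CH:7]#[CH:8].c1ccc2c(c1)O[B:3]([Br:1])O2>>c1ccc2c(c1)O[B:3](/[CH:7]=[CH:8]\[Br:1])O2`. The step drawn here, read from left to right, is a haloboration of an alkyne, boron and the halogen adding to one side over four centres. On the left stand two molecules. Ethyne, `[CH:7]#[CH:8]`, is a two-carbon chain in which C7 and C8 are joined by a triple bond and each carbon carries one hydrogen. The other molecule, `[Br:1][B:3]1Oc2ccccc2O1`, is a cyclic bromoborane. Its five-membered ring holds a boron atom, two oxygens and two carbons shared with a benzene ring. In this molecule B3 has three neighbours, Br1 and the two ring oxygens, and Br1 is a terminal atom bonded to B3 alone. On the right stands one molecule, `[Br:1]/[CH:8]=[CH:7]\[B:3]1Oc2ccccc2O1`. Br1 passes from B3 to C8. In the product C7 carries B3 and one hydrogen, and C8 carries Br1 and one hydrogen. B3 has three neighbours here as well, with C7 in the place of Br1. C7 and C8 are joined by a double bond in the product. As drawn, B3 and Br1 stand cis across that double bond. One set of geometries, optimised at B3LYP-D3(BJ)/def2-SVP, serves both levels; each reaction energy is taken between the separate, relaxed molecules of the two sides; electronic energies in the gas phase are used throughout. For this step the calculation gives a reaction energy of -23.2 kcal/mol at M06-2X/def2-TZVP and of -23.7 kcal/mol at ωB97M-V/def2-TZVP; the shift is -0.5 kcal/mol. Within the class, over 62 counted steps, the shift has its median at -1.2 kcal/mol; -1.7 kcal/mol to -0.5 kcal/mol holds eight of ten; this step is among those counted and lies at the upper end of that span. For a further step in this class, take 1.2 kcal/mol off its reaction energy at M06-2X/def2-TZVP to estimate the one at ωB97M-V/def2-TZVP, usually to within 0.7 kcal/mol, as far as that span reaches from the median; the margin is on the shift between the two levels alone, not on how accurate either level is. For this step the rule yields -23.2 kcal/mol less 1.2 kcal/mol, that is -24.4 kcal/mol, against -23.7 kcal/mol at ωB97M-V/def2-TZVP; the difference, 0.7 kcal/mol, is inside the margin.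

How often such an estimate holds was counted on some computed cases of the class; for further cases it may hold less often.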